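Which groups sit on the reacting atoms? In the nitrone `[CH2:2]=[N+:7]([O-:6])C1CC1`, C2 is a methylene end, O6 carries the negative charge as drawn, and N7 bears a cyclopropyl ring. The alkyne `C[C:5]#[C:3]c1c(F)c(F)c(F)c(F)c1F` has a methyl group on C5 and a pentafluorophenyl ring on C3. In the other member the alkyne is `C[C:5]#[C:3]c1cccc(Cl)c1`, with a 3-chlorophenyl ring on that same C3.

What happens to these atoms? The reaction as drawn is `C1CC1[N+:7](=[CH2:2])[O-:6].C[C:5]#[C:3]c1c(F)c(F)c(F)c(F)c1F>>C[C:5]1=[C:3](c2c(F)c(F)c(F)c(F)c2F)[CH2:2][N:7](C2CC2)[O:6]1`. Two bonds form, C2-C3 and O6-C5, and the product holds a five-membered ring. The one change sits on C3, an atom that gains a bond.

What should that change do? The forecaster reasoned that the barrier would depend mainly on how readily the alkyne accepts electron density. It argued that five fluorines would pull density from the ring and from C3 and make the triple bond a better partner for C2. A single meta chlorine was thought to leave the ring close to an ordinary phenyl. The forecaster judged that the two ortho fluorines next to C3 would trim this gain without outweighing it. The forecaster concluded that the pentafluorophenyl alkyne would have the lower barrier and guessed a size for the gap.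

Now the barriers. What follows is electronic energy at ωB97M-V/def2-TZVP on geometries from B3LYP-D3(BJ)/def2-SVP in the gas phase, with each barrier counted from the complex of the two partners, wherever nothing else is named. The blind forecast that the pentafluorophenyl member would have the lower barrier holds: the barrier in electronic energy above the complex of the two partners at ωB97M-V/def2-TZVP//B3LYP-D3(BJ)/def2-SVP in the gas phase for the 3-chlorophenyl member, 20.6 kcal/mol, is higher than that for the pentafluorophenyl member, 18.4 kcal/mol. As for the size of the gap, the blind forecast of 2.5 kcal/mol for the gap by which the pentafluorophenyl member would lie below the other, both barriers taken in electronic energy above the complex of the two partners at ωB97M-V/def2-TZVP//B3LYP-D3(BJ)/def2-SVP in the gas phase, came out 0.3 kcal/mol too large, which counts as a hit. In the calculation, the barrier in electronic energy above the complex of the two partners at ωB97M-V/def2-TZVP//B3LYP-D3(BJ)/def2-SVP in the gas phase of the 3-chlorophenyl member lies 2.2 kcal/mol above that of the pentafluorophenyl member.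

What do the two transition states look like? The charges are IAO charges and the bond orders are of Wiberg's kind, in the IAO basis, at B3LYP-D3(BJ)/def2-SVP. The changed group stands on C3. The next bond to ask about is C2-C3. The optimised structures have a C2-C3 distance of 2.22 Å at the transition state of the pentafluorophenyl member beside a C2-C3 distance of 2.19 Å at the transition state of the 3-chlorophenyl member.

What of the remaining atoms? O6-C5 closes at the carbon that carries the methyl group. The two members are about the same in the O6-C5 distance, the charge on C2, the charge on O6 and the charge on C3, all at the transition state. C5 is the atom left to look at, and the charge on C5 at the transition state of the 3-chlorophenyl member, 0.04 e, is more negative than that at the transition state of the pentafluorophenyl member, 0.07 e.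

How evenly do the two new bonds form? At the transition state of the pentafluorophenyl member, C2-C3 and O6-C5 are about equally far along, and C2-C3 and O6-C5 are about equally far along at the transition state of the 3-chlorophenyl member.

Where on the path do these saddle points stand? The transition state is early in both members.

Where does the step end? The reaction energy in electronic energy between the minima at the two ends of the path at ωB97M-V/def2-TZVP//B3LYP-D3(BJ)/def2-SVP in the gas phase for the pentafluorophenyl member, -42.9 kcal/mol, is lower than that for the 3-chlorophenyl member, -40.9 kcal/mol.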